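Start with the groups at the reacting atoms in `CCC[C:9](=[CH2:2])[N-:8][N+:1]#[C:4]c1ccccc1>>CCC[C:9]1=[N:8][N:1]=[C:4](c2ccccc2)[CH2:2]1`: a phenyl ring sits on C4, a propyl chain sits on C9, and C2 is a bare methylene end. The step drawn here, read from left to right, is a 1,5-electrocyclisation of an N-vinyl nitrile imine. What do you have on the left? You have `[CH2:2]=[C:9](CCC)[N-:8][N+:1]#[C:4]c1ccccc1`, an open chain with two formal charges, minus on N8 and plus on N1. Walk along it and you meet these links: C2 is double-bonded to C9, C9 is singly bonded to N8, N8 is singly bonded to N1, and N1 is triple-bonded to C4. What do you have on the right? You have `CCC[C:9]1=[N:8][N:1]=[C:4](c2ccccc2)[CH2:2]1`, a neutral five-membered ring holding two neighbouring nitrogens, with C2 as a ring methylene between C4 and C9. Which bond is new? C4-C2 forms, and that one bond closes the ring. Which bonds are gone? None: every atom keeps its partner. What you find instead is a change of bond type: C9-C2 drops to a single bond, N8-C9 rises to a double bond, and C4-N1, triple on the left, stands as a double bond on the right. Reaction energies are differences between the reactant and the product, each at its lowest located minimum; electronic energies in the gas phase are used throughout; the geometries come from B3LYP-D3(BJ)/def2-SVP and stay the same at both levels. From B3LYP-D3(BJ)/def2-SVP to ωB97M-V/def2-TZVP this step's reaction energy goes from -40.0 kcal/mol to -51.0 kcal/mol; that is a shift of -11.0 kcal/mol. For this class (133 counted steps), the median shift is -11.2 kcal/mol, with eight of ten between -12.4 kcal/mol and -10.3 kcal/mol; this step is among those counted and lies inside that span. As to a further step of the class, the estimate of the reaction energy at ωB97M-V/def2-TZVP is the value at B3LYP-D3(BJ)/def2-SVP less 11.2 kcal/mol, allowing 1.2 kcal/mol, that span's farthest reach from its median; it is the shift's spread that the margin measures: how near either level comes to the true value is another matter. This step by the rule: -40.0 kcal/mol less 11.2 kcal/mol comes to -51.2 kcal/mol, where ωB97M-V/def2-TZVP gives -51.0 kcal/mol; the difference, 0.2 kcal/mol, is inside the margin.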